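`Clc1ccc([C:2]#[N+:4][S-:6])cc1.c1csc([C:5]#[CH:9])c1`

Let me look at what is drawn. C2 carries a chlorophenyl group and is triple-bonded to N4, which bears a formal plus charge. S6 hangs on N4 and bears a formal minus charge. In the other partner, C5 carries a thiophene ring, joined through the ring carbon next to sulfur. C5 is triple-bonded to C9, which carries one hydrogen. Here is the step: `Clc1ccc([C:2]#[N+:4][S-:6])cc1.c1csc([C:5]#[CH:9])c1>>Clc1ccc(-[c:2]2[n:4][s:6][cH:9][c:5]2-c2cccs2)cc1`.

As drawn, from left to right, this step is a 1,3-dipolar cycloaddition of a nitrile sulfide to an alkyne.

Two bonds form, C2-C5 and S6-C9. The chlorophenyl group stays on C2 and the thiophene ring stays on C5, so these two groups end up on neighbouring ring atoms. The product holds a new five-membered ring.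

Now the questions. How high is the saddle point between these two ends? Counted from where? And does the number stay put when I change the level on the same geometries? I take them in that order.

What follows is electronic energy at ωB97M-V/def2-TZVP on geometries from B3LYP-D3(BJ)/def2-SVP in the gas phase wherever nothing else is named, with each barrier counted from the separated molecules. I begin with the two molecules apart. The calculation finds a 9.7 kcal/mol barrier in electronic energy above the separated molecules at ωB97M-V/def2-TZVP//B3LYP-D3(BJ)/def2-SVP in the gas phase.

The two partners also form a complex, and that minimum is a second starting point. Recounting gives an 18.7 kcal/mol barrier in electronic energy above the complex of the two partners at ωB97M-V/def2-TZVP//B3LYP-D3(BJ)/def2-SVP in the gas phase.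

Now the gap between the two zeros. Counted from the complex of the two partners the barrier in electronic energy at B3LYP-D3(BJ)/def2-SVP in the gas phase is 11.5 kcal/mol higher than counted from the separated molecules. One caution: in a basis of this size each partner borrows the other's basis functions once the two are close, which lowers the complex and the transition state by a few kcal/mol against the separated molecules (basis-set superposition).

I leave the zeros alone now and return to the separated molecules. I change one thing only. With the saddle point and the minima on both sides kept as optimised at B3LYP-D3(BJ)/def2-SVP, the barrier in electronic energy above the separated molecules in the gas phase comes to 5.6 kcal/mol at B3LYP-D3(BJ)/def2-SVP, 10.8 kcal/mol at M06-2X/6-31G(d), 7.3 kcal/mol at PBE0-D3(BJ)/def2-TZVP, 12.8 kcal/mol at ωB97X-D/def2-TZVP and 9.7 kcal/mol at ωB97M-V/def2-TZVP.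

Which way does each level move against the geometry's own? I go one at a time. Set against B3LYP-D3(BJ)/def2-SVP, M06-2X/6-31G(d)//B3LYP-D3(BJ)/def2-SVP raises the barrier, counted from the separated molecules, by 5.2 kcal/mol, both in electronic energy in the gas phase. Then the second: set against B3LYP-D3(BJ)/def2-SVP, PBE0-D3(BJ)/def2-TZVP//B3LYP-D3(BJ)/def2-SVP raises the barrier, counted from the separated molecules, by 1.7 kcal/mol, both in electronic energy in the gas phase. And the third: set against B3LYP-D3(BJ)/def2-SVP, ωB97X-D/def2-TZVP//B3LYP-D3(BJ)/def2-SVP raises the barrier, counted from the separated molecules, by 7.2 kcal/mol, both in electronic energy in the gas phase.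

Where does the step lead, once the ring stands closed? The step has a reaction energy in electronic energy between the minima at the two ends of the path at ωB97M-V/def2-TZVP//B3LYP-D3(BJ)/def2-SVP in the gas phase that comes to -77.0 kcal/mol. The same path has a reaction energy in electronic energy between the minima at the two ends of the path at B3LYP-D3(BJ)/def2-SVP in the gas phase that comes to -66.2 kcal/mol.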